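`C/[CH:6]=[S+:9]/[O-:3].FC(F)(F)[C:4]#[C:8]C(F)(F)F`

The two reactions differ at one place, the group on C6. In `C/[CH:6]=[S+:9]/[O-:3]` that group is methyl, in `CC(=O)c1ccc(/[CH:6]=[S+:9]/[O-:3])cc1` it is 4-acetylphenyl, and the partner in both is `FC(F)(F)[C:4]#[C:8]C(F)(F)F`, with a trifluoromethyl group on each of C4 and C8. As drawn, C6 is doubly bonded to S9, S9 carries a formal positive charge, and S9 is joined to O3, which carries a formal negative charge.

Two bonds form: the new bond C6-C4 and the new bond O3-C8. C6-S9 drops to a single bond, and C4-C8, a triple bond in the reactant, stands as a double bond in the product. The varied group therefore sits directly on a reacting atom, one that gains a bond.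

That leaves several questions open. How high is the barrier in each member? How far has each new bond come at the transition state? What charge sits on C6, O3, C4 and C8, and how evenly do the bonds change? Where does the step end?

Unless something else is named, an energy here is an electronic energy at ωB97M-V/def2-TZVP on geometries from B3LYP-D3(BJ)/def2-SVP in the gas phase, and a barrier is counted from the separated molecules. In the calculation, from the methyl member to the 4-acetylphenyl member the barrier in electronic energy above the separated molecules at ωB97M-V/def2-TZVP//B3LYP-D3(BJ)/def2-SVP in the gas phase goes down by 1.1 kcal/mol, from 12.8 kcal/mol to 11.7 kcal/mol.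

Now the transition states, where the reacting atoms form a ring of five atoms. The varied group stands on C6, and the bond to ask about is C6-C4. Its counterpart at the other end of the ring is O3-C8. The charges are IAO charges and the bond orders are of Wiberg's kind, in the IAO basis, at B3LYP-D3(BJ)/def2-SVP. Of these two new bonds, which has come further? Computed bond orders tell that O3-C8 and C6-C4 are about equally far along at the transition state of the methyl member. Set side by side, the two members are about the same in the mean share of their change in bond order that the two forming bonds have made, the charge on C6, the charge on O3, the charge on C4, the charge on C8 and the synchronicity, all at the transition state. As for the position along the path, the transition state is early in both members.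

Both members end in a ring of five atoms, `C[C@@H]1SOC(C(F)(F)F)=C1C(F)(F)F` and `CC(=O)c1ccc([C@@H]2SOC(C(F)(F)F)=C2C(F)(F)F)cc1`. For these two ends, the reaction energy in electronic energy between the separate, relaxed molecules of the two sides at ωB97M-V/def2-TZVP//B3LYP-D3(BJ)/def2-SVP in the gas phase for the methyl member, -59.5 kcal/mol, and that for the 4-acetylphenyl member, -59.0 kcal/mol, are about the same.

A last comparison concerns the barriers: the barrier in electronic energy above the separated molecules at B3LYP-D3(BJ)/def2-SVP in the gas phase for the methyl member, 2.9 kcal/mol, and that for the 4-acetylphenyl member, 2.2 kcal/mol, are about the same.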